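Question: how high is the barrier to the cycloaddition of the aryl azide `COc1ccc(N=[N+]=[N-])cc1` with the alkyne `CC#CBr`, and what does that number come to at each of three levels of theory?

In `COc1ccc([N:5]=[N+:9]=[N-:3])cc1`, N5 bears the aryl ring, and that ring carries a methoxy group para to N5. N9 stands between N5 and N3, and N3 is the free end of the chain. In `C[C:8]#[C:6]Br`, C8 bears a methyl group, C6 bears a bromine atom, and C8-C6 is drawn as a triple bond. Two bonds form, N5-C8 and N3-C6. The methyl-bearing carbon therefore ends up bonded to the aryl-bearing nitrogen, and the bromine-bearing carbon to the free end of the chain. The drawn product `COc1ccc(-n2nnc(Br)c2C)cc1` holds a five-membered ring of three nitrogens and two carbons.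

The saddle point of this step and the minima on both sides were optimised at B3LYP-D3(BJ)/def2-SVP in the gas phase; every other level here is a single point on those geometries. What barrier does the geometry's own level give? What do B3LYP/def2-SVP and ωB97M-V/def2-TZVP give on those geometries, and what reaction energy belongs to each level? By how much does each barrier stand apart from that of the geometry's own level?

Barriers are counted from the separated molecules; unless something else is named they are given in electronic energy, in the gas phase, at B3LYP-D3(BJ)/def2-SVP. The cycloaddition comes with a barrier of 15.8 kcal/mol in electronic energy above the separated molecules at B3LYP-D3(BJ)/def2-SVP in the gas phase. The first single point yields a barrier of 23.0 kcal/mol in electronic energy above the separated molecules at B3LYP/def2-SVP//B3LYP-D3(BJ)/def2-SVP in the gas phase. For the third level, the calculation arrives at a barrier of 20.9 kcal/mol in electronic energy above the separated molecules at ωB97M-V/def2-TZVP//B3LYP-D3(BJ)/def2-SVP in the gas phase.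

Now the reaction energies. The step carries a -73.4 kcal/mol reaction energy in electronic energy between the separate, relaxed molecules of the two sides at B3LYP-D3(BJ)/def2-SVP in the gas phase. Beside it stands a -65.7 kcal/mol reaction energy in electronic energy between the separate, relaxed molecules of the two sides at B3LYP/def2-SVP//B3LYP-D3(BJ)/def2-SVP in the gas phase. The third level contributes a -75.6 kcal/mol reaction energy in electronic energy between the separate, relaxed molecules of the two sides at ωB97M-V/def2-TZVP//B3LYP-D3(BJ)/def2-SVP in the gas phase.

What remains are the distances between the barriers. As for the dispersion term, at B3LYP-D3(BJ)/def2-SVP, in electronic energy, the D3(BJ) dispersion term lowers the barrier, counted from the separated molecules, by 7.1 kcal/mol. As for the third level, going from B3LYP-D3(BJ)/def2-SVP to ωB97M-V/def2-TZVP//B3LYP-D3(BJ)/def2-SVP, in electronic energy in the gas phase, raises the barrier, counted from the separated molecules, by 5.1 kcal/mol.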